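`COC[C:6](=[O:4])[CH:8]=[C:3]=[O:2].C1C[C:7](=[O:1])C1>>COC[C:6]1=[CH:8][C:3](=[O:2])[O:1][C:7]2(CCC2)[O:4]1`

`FC(F)(F)[C:6]([CH:8]=[C:3]=[O:2])=[O:4].C1C[C:7](=[O:1])C1>>FC(F)(F)[C:6]1=[CH:8][C:3](=[O:2])[O:1][C:7]2(CCC2)[O:4]1`

One class holds both reactions shown: taken from left to right as drawn, either one is a [4+2] cycloaddition of an alpha-oxoketene with a carbonyl compound to a 1,3-dioxin-4-one.

In the methoxymethyl member and the trifluoromethyl member alike, the left-hand side holds cyclobutanone, with carbonyl carbon C7 and carbonyl oxygen O1. Beside it stands an alpha-oxoketene whose ketone carbon C6 carries oxygen O4 and is joined through C8 to the ketene carbon C3, which carries O2. The right-hand side of each reaction holds one molecule with a six-membered ring. Its ring atoms, in order, are C6, C8, C3, O1, C7 and O4, and C7 is also the spiro atom shared with the cyclobutane ring. Two bonds are new on the right-hand side: O4-C7 forms, and C3-O1 forms. No link between two atoms is gone altogether; what is lost is double bonds. O4-C6 drops to a single bond, C8-C3 drops to a single bond, and C7-O1 drops to a single bond, while C6-C8 rises to a double bond. The one group changed from member to member is the group on C6: methoxymethyl in the methoxymethyl member, trifluoromethyl in the trifluoromethyl member. On the left-hand side that group stands directly on C6, an atom whose bonds change. On the right-hand side it stands directly on C6 again, now a ring atom.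

What is compared throughout is the electronic reaction energy in the gas phase; the structures of reactants and products were optimised once, at B3LYP-D3(BJ)/def2-SVP, and both levels use them; for both members the reaction energy is taken between the separate, relaxed molecules of the two sides, right-hand side less left-hand side; lower means more negative or less positive, and a lower member is named only where the two differ by more than 1.0 kcal/mol.

The methoxymethyl member has a reaction energy of -29.2 kcal/mol at M06-2X/def2-TZVP, the trifluoromethyl member one of -30.9 kcal/mol; the two differ by 1.7 kcal/mol, with the trifluoromethyl member the lower.

The reaction energies at ωB97M-V/def2-TZVP are -27.1 kcal/mol (the methoxymethyl member) and -29.1 kcal/mol (the trifluoromethyl member); the difference comes to 2.0 kcal/mol, and the lower value belongs to the trifluoromethyl member.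

Run the trifluoromethyl member's reaction forwards and the methoxymethyl member's backwards, on paper: the energy of that exchange is the trifluoromethyl member's reaction energy less the methoxymethyl member's.

The step from M06-2X/def2-TZVP to ωB97M-V/def2-TZVP changes the reaction energy of the methoxymethyl member by +2.1 kcal/mol and that of the trifluoromethyl member by +1.8 kcal/mol; that takes the difference from -1.7 kcal/mol to -2.0 kcal/mol: a change of 0.3 kcal/mol.

From 470 reactions of this class 828 pairs were formed and counted: one reaction energy shifts by 1.9 kcal/mol and a pair's difference by 0.3 kcal/mol (median sizes); in eight pairs out of ten the difference changes by 0.5 kcal/mol at most; a lower member can be named at M06-2X/def2-TZVP in 571 pairs: at ωB97M-V/def2-TZVP the same member is lower in 531, the other in none, and the call is too close in 40; this pair is one of the pairs counted for the class.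

In the case of one more pair from this class, take the difference at ωB97M-V/def2-TZVP to be its value at M06-2X/def2-TZVP: within 0.5 kcal/mol of that value eight times out of ten; of the 571 ranked pairs the ranking survives in 531; one reaction energy alone shifts by 1.9 kcal/mol in the median, at least double the 0.3 kcal/mol of a difference; the counts compare one setting with the other and give no verdict on either level.

The rule, applied to this pair, misses by 0.3 kcal/mol, within the 0.5 kcal/mol allowed; the ranking is the same both times: the trifluoromethyl member lies lower at M06-2X/def2-TZVP and at ωB97M-V/def2-TZVP.

How often such an estimate holds was counted on some computed cases of the class; for further cases it may hold less often.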